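Two bonds have to be made in `C=CC[N:8]=[N+:9]=[N-:4].C[C:6](C(=O)C(F)(F)F)=[CH2:3]>>C=CC[N:8]1[N:9]=[N:4][CH2:3][C@:6]1(C)C(=O)C(F)(F)F`: N8-C6 and N4-C3, and no pair of atoms bonded on the left is parted on the right. The step drawn here, read from left to right, is a 1,3-dipolar cycloaddition of an azide to an alkene. The left side holds two molecules. One is allyl azide, a chain of three nitrogen atoms in which N8 carries the allyl group, N9 in the middle bears a formal positive charge and N4 at the end bears a formal negative charge; N8 is double-bonded to N9, and N9 to N4. The other is a ketone with a carbon-carbon double bond between C6 and C3: C3 is a methylene end with two hydrogens, and C6 carries a methyl group and a carbonyl group, whose carbon also bears a trifluoromethyl group. The right side holds one molecule, built on a five-membered ring of N8, N9, N4, C3 and C6. N8-C6 closes the ring at one end of the former azide chain, and N4-C3 closes it at the other. N8-N9 drops to a single bond, and C6-C3 drops to a single bond. The one double bond of the ring lies between N9 and N4, and neither of these atoms bears a formal charge. N8 has three single bonds, to the allyl group, N9 and C6. C6 has four different neighbours, namely N8, C3, the methyl carbon and the carbonyl carbon, and it is drawn as a stereocentre of one configuration. Both levels are run on one set of geometries, from B3LYP-D3(BJ)/def2-SVP; each reaction energy is taken between the separate, relaxed molecules of the two sides; all energies are electronic energies in the gas phase. The reaction energy of this step is -25.6 kcal/mol at B3LYP-D3(BJ)/def2-SVP, -16.6 kcal/mol at B3LYP-D3(BJ)/def2-TZVP: the reaction energy shifts by +9.0 kcal/mol. Within the class, over 636 counted steps, the same change of level shifts the reaction energy by +6.8 kcal/mol in the median, by +6.1 kcal/mol to +8.1 kcal/mol in eight of ten; among those counted, this step lies over that span. For a further step of this class, add 6.8 kcal/mol to the value at B3LYP-D3(BJ)/def2-SVP, and the result estimates its reaction energy at B3LYP-D3(BJ)/def2-TZVP, give or take 1.3 kcal/mol, as far as that span reaches from the median; the margin is on the shift between the two levels alone, not on how accurate either level is. For this step the rule yields -25.6 kcal/mol plus 6.8 kcal/mol, that is -18.8 kcal/mol; at B3LYP-D3(BJ)/def2-TZVP the calculation gives -16.6 kcal/mol, a gap of 2.2 kcal/mol, outside the margin. With the geometries unchanged, a better level, ωB97M-V/def2-TZVP, gives this step a reaction energy of -27.3 kcal/mol.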